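`[H]/[N:7]=[CH:4]/[O:1][CH2:2][C:3]#[CH:8]>>[CH:8](=[C:3]=[CH2:2])[NH:7][CH:4]=[O:1]` Of the three carbons of the propargyl group, which is more negative at the transition state than at either end of the path?

As drawn, the reactant `[H]/[N:7]=[CH:4]/[O:1][CH2:2][C:3]#[CH:8]` is a formimidate whose oxygen bears a propargyl group; the product `[CH:8](=[C:3]=[CH2:2])[NH:7][CH:4]=[O:1]` is a formamide whose nitrogen bears an allenyl group. N7-C8 forms and O1-C2 breaks, and the reacting atoms make a ring of six at the transition state.

The IAO charges on the labelled atoms, at B3LYP-D3(BJ)/def2-SVP, in e, each at the reactant end of the path, at the transition state and at the product end: C8 -0.21, -0.12, -0.10; C3 -0.03, -0.26, 0.00; C2 -0.06, -0.05, -0.30; O1 -0.33, -0.32, -0.43; C4 0.22, 0.27, 0.30; N7 -0.49, -0.38, -0.29. C3 is the inner carbon of the alkyne, joined to the methylene carbon on one side and to the terminal alkyne carbon on the other, and it becomes the central carbon of the allene; at the transition state C3 is more negative than at the reactant end of the path, by 0.23 e, and than at the product end, by 0.26 e. N7 is the imine nitrogen, which bears one hydrogen and is drawn with a double bond to the formyl carbon; among the labelled atoms N7 has become more positive by 0.11 e on the way to the transition state, more than any other.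

Again reactant end, transition state, product end of the path: the Wiberg orders (IAO basis, at B3LYP-D3(BJ)/def2-SVP) of the bonds that change: N7-C8 0.00, 0.45, 1.06; O1-C2 0.92, 0.80, 0.01; C3-C8 2.88, 2.36, 1.84; C2-C3 1.05, 1.12, 1.99; C4-O1 1.08, 1.25, 1.77; N7-C4 1.88, 1.66, 1.19. N7-C8 joins the imine nitrogen to the terminal alkyne carbon, and O1-C2 ties the oxygen to the methylene group; of the bonds that form or break, N7-C8, which forms, has come furthest at the transition state, 42% of its change in bond order, and O1-C2, which breaks, least, 13%. A synchronicity of 1 would mean that the bonds that form or break (N7-C8 and O1-C2) have all gone through the same share of their change in bond order at the transition state; it is 0.48, and the bonds that only change their order are not counted in it. Reactant end of the path, transition state, product end: in that order, the sum of the Wiberg orders of the changing bonds that end at one atom: C3 (C3-C8 and C2-C3): 3.93, 3.48, 3.83, the transition state's the lowest of the three; N7 (N7-C8 and N7-C4): 1.88, 2.11, 2.25, the transition state's neither the lowest nor the highest of the three by as much as 0.10. Where a labelled atom with two or more changing bonds is more negative at the transition state than at either end of the path, the sum of these bonds' orders is lowest at the transition state, by 0.10 or more against both ends, in 95 of every 100 such atoms in the steps computed for this set as this one was, neither lowest nor highest by that much in 5, and highest in 0; C3 belongs to the 95 with the lowest sum at the transition state. For the passage of the propargyl group from oxygen to nitrogen the calculation gives a 34.0 kcal/mol barrier in electronic energy above the minimum at the reactant end of the path at ωB97M-V/def2-TZVP//B3LYP-D3(BJ)/def2-SVP in the gas phase.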